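Start with the step as drawn, `C[Si](C)(C)C/[CH:1]=[CH:8]\[CH2:2][N:7]=[N+:6]=[N-:9]>>C[Si](C)(C)C[C@@H:1]([CH:8]=[CH2:2])[N:9]=[N+:6]=[N-:7]`, and look at what sits on the reacting atoms. C2 is a methylene end, and it carries the azide chain through N7, with N6 in the middle and N9 at the tip. C1 is the other end of the drawn double bond, and it carries a hydrogen and a trimethylsilylmethyl group. Between them stands C8, with one hydrogen.

What has to change? Read the labels across the arrow: N9-C1 forms and N7-C2 breaks, so the azide moves from C2 to C1, and its former tip becomes the nitrogen on carbon. In the same step C2-C8 rises to a double bond and C8-C1 drops to a single bond.

The step drawn here, read from left to right, is a [3,3]-sigmatropic shift of an allylic azide (Winstein rearrangement).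

The saddle point and the minima on both sides were optimised at B3LYP-D3(BJ)/def2-SVP. So you have one set of structures and two open questions. How high is the barrier, and how much does that number differ from level to level?

Before we answer, read every energy as electronic energy at B3LYP-D3(BJ)/def2-SVP in the gas phase unless the sentence names something else, and every barrier as measured from the reactant at its lowest located minimum. How high, then? The optimised structures give a 24.0 kcal/mol barrier above the reactant at its lowest located minimum, in electronic energy at B3LYP-D3(BJ)/def2-SVP in the gas phase.

What if you keep the basis set and change only the functional, in a single point on those same structures? You then get a 27.3 kcal/mol barrier above the reactant at its lowest located minimum, in electronic energy at PBE0-D3(BJ)/def2-SVP//B3LYP-D3(BJ)/def2-SVP in the gas phase. And if you change functional and basis set alike? That single point brings a 27.8 kcal/mol barrier above the reactant at its lowest located minimum, in electronic energy at ωB97X-D/def2-TZVP//B3LYP-D3(BJ)/def2-SVP in the gas phase.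

What about the two ends of the step? Here you start from a reaction energy between the reactant and the product, each at its lowest located minimum, in electronic energy at B3LYP-D3(BJ)/def2-SVP in the gas phase that comes to 1.8 kcal/mol. The first single point gives a reaction energy between the reactant and the product, each at its lowest located minimum, in electronic energy at PBE0-D3(BJ)/def2-SVP//B3LYP-D3(BJ)/def2-SVP in the gas phase that comes to 2.1 kcal/mol. The second gives a reaction energy between the reactant and the product, each at its lowest located minimum, in electronic energy at ωB97X-D/def2-TZVP//B3LYP-D3(BJ)/def2-SVP in the gas phase that comes to 1.7 kcal/mol.

Now set the barriers against the level of the geometry, in the same order. For the first single point, going from B3LYP-D3(BJ)/def2-SVP to PBE0-D3(BJ)/def2-SVP//B3LYP-D3(BJ)/def2-SVP, in electronic energy in the gas phase, raises the barrier, counted from the reactant at its lowest located minimum, by 3.3 kcal/mol. For the second, going from B3LYP-D3(BJ)/def2-SVP to ωB97X-D/def2-TZVP//B3LYP-D3(BJ)/def2-SVP, in electronic energy in the gas phase, raises the barrier, counted from the reactant at its lowest located minimum, by 3.8 kcal/mol.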